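Which bonds have to be made and broken in `C#[C:4][C:5](=O)[O:7][C:8](=O)O>>C#[C:4][C:8](=O)O.O=[C:5]=[O:7]`? C8-C4 forms, C5-C4 breaks, C8-O7 breaks, and C5-O7 rises to a double bond. Read from the drawing, the carbon C8 of the acid end moves onto the alkyne carbon C4, and C5 and O7 end up in carbon dioxide. At the saddle point, the reacting atoms C4, C5, O7 and C8 make up a ring of four atoms.

What has to be known about any energy for this step? Where the structures come from, to begin with. The saddle point and the minima on both sides were optimised at B3LYP-D3(BJ)/def2-SVP in the gas phase, and every other level here is a single point on those geometries. How high is the saddle point, then, and what lies between the two ends of the path? Barriers are counted from the minimum at the reactant end of the path; unless something else is named they are given in electronic energy, in the gas phase, at B3LYP-D3(BJ)/def2-SVP. The level of the optimisation itself yields a barrier of 58.1 kcal/mol in electronic energy above the minimum at the reactant end of the path at B3LYP-D3(BJ)/def2-SVP in the gas phase. For the two ends, it returns a reaction energy in electronic energy between the minima at the two ends of the path at B3LYP-D3(BJ)/def2-SVP in the gas phase that comes to -16.1 kcal/mol.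

A sceptic asks next: is that barrier a number of one level, and what do the other levels make of the same structures? First comes a single point that yields a barrier of 58.7 kcal/mol in electronic energy above the minimum at the reactant end of the path at B3LYP/def2-SVP//B3LYP-D3(BJ)/def2-SVP in the gas phase. Beside it stands a reaction energy in electronic energy between the minima at the two ends of the path at B3LYP/def2-SVP//B3LYP-D3(BJ)/def2-SVP in the gas phase that comes to -16.6 kcal/mol. What is the shift? In electronic energy in the gas phase, the change from B3LYP-D3(BJ)/def2-SVP to B3LYP/def2-SVP//B3LYP-D3(BJ)/def2-SVP moves the barrier, counted from the minimum at the reactant end of the path, by 0.7 kcal/mol, which counts as about the same.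

The next single point, with another functional and another basis set, comes out with a barrier of 65.2 kcal/mol in electronic energy above the minimum at the reactant end of the path at M06-2X/def2-TZVP//B3LYP-D3(BJ)/def2-SVP in the gas phase. For the ends of the path the calculation has a reaction energy in electronic energy between the minima at the two ends of the path at M06-2X/def2-TZVP//B3LYP-D3(BJ)/def2-SVP in the gas phase that comes to -15.8 kcal/mol. Against the geometry's own level, what has happened? In electronic energy in the gas phase, the change from B3LYP-D3(BJ)/def2-SVP to M06-2X/def2-TZVP//B3LYP-D3(BJ)/def2-SVP raises the barrier, counted from the minimum at the reactant end of the path, by 7.1 kcal/mol.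

The remaining single point yields a barrier of 62.4 kcal/mol in electronic energy above the minimum at the reactant end of the path at ωB97M-V/def2-TZVP//B3LYP-D3(BJ)/def2-SVP in the gas phase. The two ends stand apart by a reaction energy in electronic energy between the minima at the two ends of the path at ωB97M-V/def2-TZVP//B3LYP-D3(BJ)/def2-SVP in the gas phase that comes to -17.2 kcal/mol. And the shift for this last one? In electronic energy in the gas phase, the change from B3LYP-D3(BJ)/def2-SVP to ωB97M-V/def2-TZVP//B3LYP-D3(BJ)/def2-SVP raises the barrier, counted from the minimum at the reactant end of the path, by 4.4 kcal/mol.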